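The step to be judged is `C[CH:2]([N:3]=O)[CH:9](N)[NH2:7]>>C/[CH:2]=[CH:9]\N.O=[N:3][NH2:7]`. How high is the barrier, and which of the two bonds C9-N7 and N7-N3 has come further at the transition state? On the convention of the answer: energies are given in electronic energy at B3LYP-D3/TZVP in the gas phase, unless something else is named, and a barrier is counted from the reactant as the data set optimised it on its own. The energies are the RGD1 data set's own, at B3LYP-D3/TZVP; the set assigned the saddle point to this reaction with a trained classifier and reports no path followed from it at a DFT level; bond orders and charges are ours, at B3LYP-D3(BJ)/def2-SVP on the data set's geometries.

The solution begins with the drawn structures. In the reactant `C[CH:2]([N:3]=O)[CH:9](N)[NH2:7]`, C2 carries a methyl group and the nitroso group, whose nitrogen is N3. The neighbouring carbon C9 carries two amino groups, and one of them holds N7. On the product side stand two molecules, `C/[CH:2]=[CH:9]\N` and `[NH2:7][N:3]=O`. The second of them holds N3 and N7 bonded to each other, so N7-N3 forms. That molecule holds no carbon atom, so C9-N7 breaks and C2-N3 breaks. C9-C2 rises to a double bond in the carbon product, which keeps the methyl group and the other amino group. The four reacting atoms C2, C9, N7 and N3 form a ring of four at the transition state.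

What height should such a ring have? The forecaster reasoned that a four-membered cyclic transition state has poor orbital overlap, so that the barrier should be large. It thought that the nitroso nitrogen could take up electron density from the lone pair of N7, and it expected this to soften the cost. The forecaster held that the bond from carbon to a nitroso group is weak and would stretch easily. It also expected the remaining amino group to steady the positive character developing at C9. For the energy, the calculation gives a barrier of 49.2 kcal/mol in electronic energy at B3LYP-D3/TZVP in the gas phase (above the reactant as the data set optimised it on its own). On this quantity, the blind forecast of 42.0 kcal/mol for the barrier in electronic energy at B3LYP-D3/TZVP in the gas phase (above the reactant as the data set optimised it on its own) came out 7.2 kcal/mol too low. The calculation also gives a reaction energy of 8.1 kcal/mol in electronic energy at B3LYP-D3/TZVP in the gas phase (between the molecules of the two sides, each as the data set optimised it on its own). For the way back it gives a reverse barrier of 41.1 kcal/mol in electronic energy at B3LYP-D3/TZVP in the gas phase (above the separate products, each as the data set optimised it on its own).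

How does the ring look at the saddle point? The forecaster expected the weak C2-N3 bond to be stretched past bonding distance. It expected the new nitrogen-nitrogen bond to be substantially formed there. The calculated geometry shows 1.84 Å for N7-N3 and 2.15 Å for C9-N7 and 1.70 Å for C2-N3 at the transition state. For the forming bond, the forecast of 1.95 Å for N7-N3 came out 0.11 Å too long, which counts as a hit. For the nitroso carbon-nitrogen bond, the forecast of 2.15 Å for C2-N3 came out 0.45 Å too long. Set side by side, C2-N3 at the transition state, 1.70 Å, is shorter than C9-N7, 2.15 Å.

How far has each bond come? A word on the terms: by bond order is meant the Wiberg bond order in the IAO basis, by charge the IAO charge, at B3LYP-D3(BJ)/def2-SVP on the data set's geometries. In these terms, the bond order of C2-N3 at the transition state, 0.72, is larger than that of C9-N7, 0.29. The new bond has an N7-N3 bond order of 0.63 at the transition state, and the carbon backbone has a C9-C2 bond order of 1.13. As shares of the change between reactant and products, C9-N7 has made 72% of its change in bond order, N7-N3 has made 48% of its change in bond order, and C2-N3 has made 29% of its change in bond order. For the pair that the problem asks about, at the transition state, N7-N3 is less advanced than C9-N7. The charges of the breaking C9-N7 pair are -0.59 e on N7 at the transition state and 0.12 e on C9. As a whole, the three forming and breaking bonds have made 50% of their change in bond order on average, and the saddle point is central.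

In short: a barrier of 49.2 kcal/mol in electronic energy at B3LYP-D3/TZVP in the gas phase (above the reactant as the data set optimised it on its own); C9-N7 further along than N7-N3 at the transition state.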